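`CC[C:3]#[N+:4][O-:6].O=C/[CH:5]=[CH:2]/c1ccco1`

The ring of reacting atoms at the saddle point has five atoms, C3, N4, O6, C5 and C2, and the reaction as drawn carries those labels: `CC[C:3]#[N+:4][O-:6].O=C/[CH:5]=[CH:2]/c1ccco1>>CC[C:3]1=[N:4][O:6][C@@H:5](C=O)[C@@H:2]1c1ccco1`. The step drawn here, read from left to right, is a 1,3-dipolar cycloaddition of a nitrile oxide to an alkene.

The left side holds two molecules. `CC[C:3]#[N+:4][O-:6]` is the nitrile oxide: a chain of three atoms, C3, N4 and O6, with C3 triple-bonded to N4, a formal plus charge on N4 and a formal minus charge on O6. An ethyl group sits on C3, the one carbon of that chain that bears a substituent. `O=C/[CH:5]=[CH:2]/c1ccco1` is the alkene, an aldehyde whose double bond runs between C5 and C2. C5 carries the aldehyde group directly, plus one hydrogen. C2 carries one hydrogen and a furan ring, attached through the ring carbon next to the ring oxygen. As drawn, the aldehyde group and the furan ring stand on opposite sides of the C2-C5 double bond.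

Now the changes, read straight off the two sides of the arrow. Two new bonds form: C3-C2 joins the nitrile oxide carbon to the furan-bearing alkene carbon, and O6-C5 joins the oxygen end of the chain to the aldehyde-bearing alkene carbon. Nothing breaks outright in the drawing. C3-N4 drops to a double bond, and C2-C5 drops to a single bond. N4 and O6 are joined by a single line on both sides of the arrow.

The right side is `CC[C:3]1=[N:4][O:6][C@@H:5](C=O)[C@@H:2]1c1ccco1`, a closed ring with both formal charges gone. C3 keeps its ethyl group and is double-bonded to N4. C2 sits next to C3 and holds the furan ring. C5 sits next to O6 and holds the aldehyde group, so the two groups from the alkene end up on neighbouring ring atoms. C5 and C2 each have four different neighbours in the product, and the drawing gives each a fixed configuration. The aldehyde double bond and the furan ring appear unchanged on the right.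

How far along the path between its two ends does the saddle point of this step lie?

How far a bond has come means the share that it has made of its change in Wiberg bond order between the path's two ends; energies are electronic, at B3LYP-D3(BJ)/def2-SVP, in the gas phase, counted from the complex of the two partners. The barrier comes to 14.8 kcal/mol, the reaction energy to -24.9 kcal/mol. The saddle point has C3-C2 at 2.07 Å (bond order 0.38) and O6-C5 at 2.27 Å (bond order 0.24). There the two forming bonds have come 32% of their way on the mean; in its class, 1,461 steps computed alike, the median is 26% and eight of ten lie between 21% and 31%: this step lies at the upper edge of that span. These steps split at their median reaction energy, -34.6 kcal/mol: the more downhill half has its saddle points at a median of 24%, the other half at 29%: in this class the bonds have come less far at the saddle points of the more downhill steps; this step is of the less downhill half. Three classes computed alike, in the order of their median reaction energies, each with that median and with the median of how far the bonds have come at its saddle points: this step's own class, 1,461 steps: -34.6 kcal/mol, 26%; 195 steps of the kind a rearrangement of an isocyanide to a nitrile: -19.3 kcal/mol, 61%; 632 steps of the kind an electrocyclic ring opening of a cyclobutenone to a vinylketene: -1.5 kcal/mol, 59%. For steps of this kind the more reliable ωB97M-V/def2-TZVP puts the reaction energy about 10 kcal/mol lower than B3LYP-D3(BJ)/def2-SVP does, which would make it about -35 kcal/mol for this step. At ωB97M-V/def2-TZVP the median reaction energy for this step's class would be about -45 kcal/mol in place of -34.6 kcal/mol.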